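Looking at the two drawn structures, the forecaster thought of a substitution at a primary carbon, with the alkoxide oxygen expected to come in from the side opposite the bromine. Let us put both on the board: `CC(C)(C)[O-:2]` and `[Br:3][CH2:6]C1CC1`. The oxygen carries the formal negative charge and sits on a carbon with three methyl groups. The bromine sits on a methylene carbon, and that carbon is attached to a three-membered ring. O2-C6 forms and C6-Br3 breaks, and bromide leaves as the anion.

How did the reasoning go from there? The forecaster judged that the small ring next to the reacting carbon would stand little in the way of the incoming oxygen. It reasoned that the ring could feed some electron density toward the reacting carbon, which should ease the passage slightly. The forecaster argued that the three methyl groups around the oxygen would make the approach costly. It thought that the complex of the two partners would already steady the alkoxide, so the climb from there should be the taller for it. On geometry, the forecaster pictured the new carbon-oxygen contact as partly made. It expected the carbon-bromine bond to be stretched noticeably, since bromide was thought to depart easily in a polar medium. Weighing a leaving group expected to be somewhat past the midpoint against an oxygen expected to be still distant, the forecaster concluded that the transition state would be central.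

Now we turn to the calculation, and we fix our names: partner A is `CC(C)(C)[O-:2]`, which bears O2, and partner B is `[Br:3][CH2:6]C1CC1`, which bears Br3 and C6. We start with the geometry of the saddle point, taking the new bond to oxygen at once. The optimised structure has O2-C6 at 2.48 Å at the transition state, against O2-C6 at 1.42 Å at the product end of the path. On that distance, the blind forecast of 2.05 Å for O2-C6 at the transition state is 0.43 Å shorter than the calculated value. Next we look at the bond to the leaving group. It starts as C6-Br3 at 2.02 Å at the reactant end of the path, and the saddle point shows C6-Br3 at 2.35 Å at the transition state. The forecast of 2.42 Å for C6-Br3 is 0.07 Å longer than the calculated value and counts as a hit. The three reacting atoms make an angle O2-C6-Br3 of 155° at the transition state.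

How high is the saddle point? We need a convention on the board for that: the level is ωB97M-V/def2-TZVP//B3LYP-D3(BJ)/ma-def2-SVP (with p functions on hydrogen) in a conductor-like polarizable continuum model of acetonitrile and the energies are given in electronic energy, unless something else is named; a barrier is counted from the complex of the two partners; the geometries were optimised in that medium too. A decomposition is available from the separated molecules: the 0.1 kcal/mol of electronic energy to distort partner A, the 8.4 kcal/mol of electronic energy to distort partner B and the electronic interaction energy of -3.6 kcal/mol between them add up to the barrier of 4.9 kcal/mol in electronic energy above the separated molecules at B3LYP-D3(BJ)/ma-def2-SVP (with p functions on hydrogen) in a conductor-like polarizable continuum model of acetonitrile. From the complex, the calculation finds a barrier in electronic energy above the complex of the two partners at ωB97M-V/def2-TZVP//B3LYP-D3(BJ)/ma-def2-SVP (with p functions on hydrogen) in a conductor-like polarizable continuum model of acetonitrile that comes to 11.3 kcal/mol. As to the height, the blind forecast of 22.0 kcal/mol for the barrier in electronic energy above the complex of the two partners at ωB97M-V/def2-TZVP//B3LYP-D3(BJ)/ma-def2-SVP (with p functions on hydrogen) in a conductor-like polarizable continuum model of acetonitrile lies 10.7 kcal/mol over the calculated value. The other end of the path lies at a -50.6 kcal/mol reaction energy in electronic energy between the minima at the two ends of the path at ωB97M-V/def2-TZVP//B3LYP-D3(BJ)/ma-def2-SVP (with p functions on hydrogen) in a conductor-like polarizable continuum model of acetonitrile.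

What remains is how far the bonding has come at the saddle point, and for that we note that charges are IAO charges and bond orders are Wiberg bond orders in the IAO basis, at B3LYP-D3(BJ)/ma-def2-SVP (with p functions on hydrogen). For the new bond, O2-C6 has made 16% of its change in bond order at the transition state. For the bond to bromine, C6-Br3 has made 38% of its change in bond order. By that measure the leaving group is short of the midpoint, not somewhat past it as the forecaster expected. Over both, the two forming and breaking bonds have made 27% of their change in bond order on average. In charge, partner A has given up 0.17 e of charge at the transition state. That brings us to the place of the saddle point along the path: the blind forecast that the transition state would be central does not hold: the transition state is early.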